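Which bonds have to be made and broken in `c1cc([C:3]([CH:7]=[C:10]=[O:1])=[O:9])ccn1.C[C:8](C(F)(F)F)=[O:2]>>C[C@:8]1(C(F)(F)F)[O:9][C:3](c2ccncc2)=[CH:7][C:10](=[O:1])[O:2]1`? Two bonds form, O9-C8 and C10-O2. None breaks outright, and every atom of the two reactants stands in the product.

What does each molecule bring to those two bonds? The ketene `[O:1]=[C:10]=[CH:7][C:3](=[O:9])c1ccncc1` carries a pyridine ring, joined through the ring carbon opposite the nitrogen to C3. C3 is a ketone carbon, doubly bonded to O9 and singly bonded to C7. C7 bears one hydrogen and is doubly bonded to C10, and C10 is doubly bonded to O1. The other molecule, `C[C:8](=[O:2])C(F)(F)F`, is a ketone as well: C8 bears a methyl group and a trifluoromethyl group and is doubly bonded to O2.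

Which atom meets which? The ketone oxygen O9 of the ketene goes to the carbonyl carbon C8 of the other molecule. Its partner O2 goes to C10, the ketene carbon that bears O1. The chain O9, C3, C7, C10 is thus bridged by C8 and O2, so a ring closes. In `C[C@@:8]1(C(F)(F)F)[O:2][C:10](=[O:1])[CH:7]=[C:3](c2ccncc2)[O:9]1` that ring has six atoms: C8, O9, C3, C7, C10 and O2.

What happens to the bonds already there? C3-C7 rises to a double bond. O9-C3 drops to a single bond, C7-C10 drops to a single bond, and C8-O2 drops to a single bond. O1 is drawn doubly bonded to C10 on both sides, and in the product C10 belongs to an ester group with O1 and O2. C8 now carries four different groups: the methyl group, the trifluoromethyl group, O9 and O2.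

All of this belongs to one step, with one saddle point between the complex of the two molecules and the product. How high is that saddle point?

Each number in a solvent rests on single points at the gas-phase geometries, in electronic energy at B3LYP-D3(BJ)/def2-SVP, and is set against the gas phase; the barrier is counted from the complex of the two partners; up to 0.5 kcal/mol counts as about the same. The calculation finds a barrier of 5.1 kcal/mol in the gas phase.

Acetonitrile raises the barrier by 1.8 kcal/mol in the conductor-like model and raises it by 1.4 kcal/mol in SMD.

Toluene raises the barrier by 1.0 kcal/mol in the conductor-like model and raises it by 0.5 kcal/mol in SMD: the second counts as about the same as in the gas phase.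

In the conductor-like model the barrier comes out 0.8 kcal/mol higher in acetonitrile than in toluene.

The charges are IAO charges.

The labelled atoms are, as drawn, the ketone pair O9 and C3, the ketene atoms C7, C10 and O1, and the ketone pair C8 and O2 of the other molecule: O9-C8 and C10-O2 form, C3-C7 rises to a double bond, and O9-C3, C7-C10 and C8-O2 each drop to a single bond.

At the transition state the labelled atoms bear about as much charge, signs aside, as at the reactant end of the path. Take 100 steps computed alike whose labelled atoms bear about as much charge, signs aside, at the transition state: acetonitrile in the conductor-like model lowers the barrier in 47 of them, leaves it about the same in 35 and raises it in 18; this step is among the 18 with the higher barrier; in SMD acetonitrile raises this step's barrier.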